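`C[N+:7]([B-:6](F)(F)[CH2:8][C:5](C#N)=[CH2:1])=[CH2:3]>>C[N:7]([B:6](F)F)[CH2:3][CH2:1][C:5](C#N)=[CH2:8]`

`C[N+:7]([B-:6](F)(F)[CH2:8][C:5](c1c(F)c(F)c(F)c(F)c1F)=[CH2:1])=[CH2:3]>>C[N:7]([B:6](F)F)[CH2:3][CH2:1][C:5](c1c(F)c(F)c(F)c(F)c1F)=[CH2:8]`

Taken from left to right as drawn, each of the two reactions is a transfer of the allyl group from boron to the imine carbon within the adduct of an allylborane with an imine, over a ring of six, giving an aminoborane.

Both reactions share one frame of labelled atoms. In the cyano member and in the pentafluorophenyl member alike, the left-hand side is a single molecule. B6 carries two fluorines and is bonded to N7 and to C8; N7 carries a methyl group and a double bond to C3, a methylene end; C8 is a methylene group joined to C5, and C5 is doubly bonded to C1, another methylene end. B6 bears a formal negative charge and N7 a formal positive one. The right-hand side is again a single molecule, and it has no formal charges. Its new bond is C1-C3, which gives a chain running from N7 through C3 and C1 to C5. C8-B6 is gone. N7-C3 drops to a single bond, C1-C5 drops to a single bond, and C5-C8 rises to a double bond, which makes C8 the methylene end of the alkene.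

The one changed group is the substituent on C5: a cyano group in the cyano member, a pentafluorophenyl group in the pentafluorophenyl member. On the left-hand side it is attached to C5, an atom whose own bonds change and which is bonded to both C1 and C8, the atoms at the new bond and the lost one. On the right-hand side it is attached to the same C5, now an atom of the double bond to C8.

A reaction energy is, for both members, the difference between the reactant and the product, each at its lowest located minimum, left-hand side subtracted from right-hand side; structures are not part of the comparison: reactants and products are those optimised at B3LYP-D3(BJ)/def2-SVP for both levels; the reaction energies compared are electronic ones, for the gas phase; reaction energies are ranked with their signs, the more negative being the lower, and not ranked at 1.0 kcal/mol or less apart.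

At B3LYP-D3(BJ)/def2-SVP the reaction energy of the cyano member is -20.4 kcal/mol and that of the pentafluorophenyl member -23.8 kcal/mol; the two differ by 3.4 kcal/mol, with the pentafluorophenyl member the lower.

The cyano member's reaction energy at ωB97M-V/def2-TZVP amounts to -20.3 kcal/mol, the pentafluorophenyl member's to -23.2 kcal/mol: a difference of 2.9 kcal/mol, and the pentafluorophenyl member lies lower.

The difference, the pentafluorophenyl member's reaction energy less the cyano member's, is what a formal exchange would cost or give: the pentafluorophenyl member's reaction forwards together with the cyano member's backwards.

The cyano member's reaction energy shifts by +0.1 kcal/mol between B3LYP-D3(BJ)/def2-SVP and ωB97M-V/def2-TZVP; the pentafluorophenyl member's shifts by +0.6 kcal/mol; the difference was -3.4 kcal/mol and becomes -2.9 kcal/mol: a change of 0.5 kcal/mol.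

For this class the count runs over 182 pairs, which draw on 134 reactions: this change of level shifts a reaction energy by 0.6 kcal/mol and the difference within a pair by 0.6 kcal/mol, median sizes; in eight pairs out of ten the difference changes by at most 1.0 kcal/mol; for the 102 pairs that can be ranked at B3LYP-D3(BJ)/def2-SVP, the ranking at ωB97M-V/def2-TZVP is the same in 89, reversed in none and too close to call in 13; this pair is one of the pairs counted for the class.

For one more pair from the class, estimate the difference at ωB97M-V/def2-TZVP by the one at B3LYP-D3(BJ)/def2-SVP; eight times out of ten the two lie within 1.0 kcal/mol; the ranking is kept in 89 of 102 ranked pairs; in this class one reaction energy alone shifts no more than a difference changes: 0.6 kcal/mol against 0.6 kcal/mol in the median; the counts compare one setting with the other and give no verdict on either level.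

For this pair the rule is off by 0.5 kcal/mol, a miss within the 1.0 kcal/mol that covers eight pairs in ten; the pentafluorophenyl member stays the lower member, at B3LYP-D3(BJ)/def2-SVP and at ωB97M-V/def2-TZVP.

How often such an estimate holds was counted on some computed cases of the class; for further cases it may hold less often.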